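Notes on what sits at the reacting atoms in `CC(C)(C)[S@@:5](=[O:9])[S:6][CH2:2]c1ccc(F)cc1`: S5 carries a tert-butyl group, the double-bonded oxygen O9 and S6, and it has a defined configuration as drawn. S6 links S5 to C2, and C2 is a methylene carbon bearing H2, a second hydrogen and a para-fluorophenyl ring.

The whole step as drawn: `CC(C)(C)[S@@:5](=[O:9])[S:6][CH2:2]c1ccc(F)cc1>>CC(C)(C)[S:5][OH:9].Fc1ccc([CH:2]=[S:6])cc1`.

The step drawn here, read from left to right, is a syn elimination of a thiosulfinate over five centres, giving a thiocarbonyl compound and a sulfenic acid.

Left side: one molecule, the thiosulfinate, with its two sulfur atoms bonded to each other. Right side: two separate molecules. `CC(C)(C)[S:5][OH:9]` is the sulfenic acid, with the tert-butyl group on S5 and a hydroxyl group made up of O9 and the former H2. `Fc1ccc([CH:2]=[S:6])cc1` is the thiocarbonyl compound, a thioaldehyde: C2 bears one hydrogen and the aryl ring, and S6 is terminal.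

New on the product side is H2-O9. Gone are H2-C2 and S5-S6, the link between the two product molecules. H2 passes from C2 to O9. C2-S6 rises to a double bond, and S5-O9 drops to a single bond. At the transition state, the reacting atoms C2, S6, S5, O9 and H2 form a ring of five atoms.

Neighbour counts, as drawn: S5 goes from three to two, S6 from two to one, O9 from one to two, C2 from four to three. The product drawing has no stereo mark at S5.

All energies are electronic energies in the gas phase; each reaction energy is taken between the separate, relaxed molecules of the two sides; one set of geometries, optimised at B3LYP-D3(BJ)/def2-SVP, serves both levels.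

The reaction energy of this step is 4.6 kcal/mol at B3LYP/def2-SVP, 13.4 kcal/mol at B3LYP-D3(BJ)/def2-SVP, a shift of +8.8 kcal/mol.

Among the 96 steps counted for this class, shifts run from +6.2 kcal/mol to +8.9 kcal/mol in eight cases of ten, with a median of +7.7 kcal/mol; this step, one of those counted, lies inside that span.

For a further step in this class, add 7.7 kcal/mol to its reaction energy at B3LYP/def2-SVP to estimate the one at B3LYP-D3(BJ)/def2-SVP, give or take 1.5 kcal/mol, that span's farthest reach from its median; what the margin covers is the shift's spread among the counted steps, not the error of either level.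

Applied to this step, the rule turns 4.6 kcal/mol into 12.3 kcal/mol (plus 7.7 kcal/mol), against 13.4 kcal/mol at B3LYP-D3(BJ)/def2-SVP; the difference, 1.1 kcal/mol, is inside the margin; taken over unchanged, the value at B3LYP/def2-SVP would lie 8.8 kcal/mol from the one at B3LYP-D3(BJ)/def2-SVP.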